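`COC(=O)[C@:5]12[C@@H](C)[C@H](OC)[C@H:4]([CH:8]=[CH:2]1)[O:9][C:6]2=O>>COC(=O)[C:5]1=[CH:2][CH:8]=[CH:4][C@@H](OC)[C@@H]1C.O=[C:6]=[O:9]`

`COC(=O)[C@@:5]12[C@H](C)[C@@H]([N+](=O)[O-])[C@@H:4]([CH:8]=[CH:2]1)[O:9][C:6]2=O>>COC(=O)[C:5]1=[CH:2][CH:8]=[CH:4][C@H]([N+](=O)[O-])[C@H]1C.O=[C:6]=[O:9]`

The pair shown is made of two reactions of a single class: each time, from left to right as drawn, a retro-Diels-Alder loss of carbon dioxide from the bicyclic adduct of a 2-pyrone and an alkene.

The single change between the two structures is one group on one ring carbon: the methoxy member carries a methoxy group there, the nitro member a nitro group. On the left-hand side of each reaction stands one bicyclic molecule. Its six-membered carbon ring runs through C5, C2, C8 and C4 and then two other ring carbons, the one with the changed group and the one with a methyl group. A two-atom bridge of C6 and O9 spans from C5 to C4. On the right-hand side stand two molecules: carbon dioxide, built from C6, O9 and the carbonyl oxygen on C6, and a six-membered carbon ring with two ring double bonds. Two bonds are gone: C5-C6 and C4-O9. C5-C2 and C8-C4 each rise to a double bond, C2-C8 drops to a single bond, and O9-C6 rises to a double bond. The changed group stands on none of these atoms. On the left-hand side its ring carbon is bonded to C4, the atom that holds the bond to O9. On the right-hand side its ring carbon is bonded to C4 as well, now one end of the double bond C8-C4. From C5 it stands two bonds off on each side, with the methyl-bearing carbon between them.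

One definition serves both members: right-hand side less left-hand side, taken between the separate, relaxed molecules of the two sides; reaction energies are ranked with their signs, the more negative being the lower, and not ranked at 1.0 kcal/mol or less apart; the same structures, those optimised in the gas phase, are used in both media; the level B3LYP-D3(BJ)/def2-SVP and electronic energy are common to the four reaction energies.

The methoxy member's reaction energy in the gas phase amounts to -8.9 kcal/mol, the nitro member's to -11.3 kcal/mol; the difference comes to 2.4 kcal/mol, and the lower value belongs to the nitro member.

The reaction energies in a conductor-like polarizable continuum model of toluene are -8.1 kcal/mol (the methoxy member) and -10.9 kcal/mol (the nitro member), so that the nitro member lies 2.8 kcal/mol lower.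

The difference, the nitro member's reaction energy less the methoxy member's, is itself a reaction energy: that of a formal exchange, the nitro member's reaction run forwards and the methoxy member's run backwards.

Between the gas phase and the conductor-like model of toluene the shifts in reaction energy are +0.8 kcal/mol for the methoxy member, +0.4 kcal/mol for the nitro member; the difference between the two changes by 0.4 kcal/mol, from -2.4 kcal/mol to -2.8 kcal/mol.

In this class, where 107 pairs of 109 reactions are counted, by size, reaction energies shift by 1.9 kcal/mol in the median and differences change by 0.3 kcal/mol; eight in ten differences change by no more than 0.5 kcal/mol; 50 pairs can be ranked in the gas phase, and in the conductor-like model of toluene the ranking is unchanged in 45, reversed in none and lost, as too close, in 5; this pair is one of the pairs counted for the class.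

For a pair of the class that was not counted, the difference in the gas phase is kept as the estimate in the conductor-like model of toluene, with 0.5 kcal/mol either way covering eight cases out of ten; of the 50 ranked pairs the ranking survives in 45; for a single reaction energy the median shift is 1.9 kcal/mol: at least twice a difference's 0.3 kcal/mol; the 0.5 kcal/mol reflects how the differences scatter, not how accurate the continuum model is.

Held against that rule, this pair's difference changes by 0.4 kcal/mol, within the rule's 0.5 kcal/mol; and the nitro member keeps the lower reaction energy from the gas phase to the conductor-like model of toluene.

How often such an estimate holds was counted on some computed cases of the class; for further cases it may hold less often.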